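Start with what sits on the reacting atoms. The first partner, `[CH:2]#[N+:4][CH2-:6]`, is a chain of three atoms: C2, a carbon with one hydrogen, is drawn with a triple bond to N4, which carries the formal positive charge, and N4 is tied to C6, a methylene carbon with the formal negative charge. Nothing but hydrogen hangs on either carbon end. The second partner, `COC(=O)[C:3](OC(C)=O)=[CH2:7]`, is an alkene with its two ends dressed very differently. C7 is a plain methylene end. C3 has no hydrogen at all; it carries both a methyl ester group and an acetoxy group, the latter attached through oxygen.

The product, `COC(=O)[C@@:3]1(OC(C)=O)[CH2:6][N:4]=[CH:2][CH2:7]1`, is a ring of five atoms. Reading round it, C3 is joined to C6, C6 to N4, N4 to C2 by a double bond, C2 to C7, and C7 back to C3. Two bonds form: C2-C7 is a new bond, and C6-C3 is a new bond. C7-C3 drops to a single bond, and C2-N4 drops from a triple to a double bond. In the product C3 becomes a stereocentre bearing four different groups, with the ester and the acetoxy group still on it. In the transition state, the calculation labels the carbonyl group of the methyl ester s-cis to the reacting C7-C3 double bond.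

That leaves the things the drawings cannot tell. How high is the climb? Where along the path does the top lie? How do the two new bonds stand at either end of the path? Does the ring close in one go, or is there a stop on the way?

Two conventions are needed for reading the numbers. For the bonds, by bond order is meant the Wiberg bond order in the IAO basis, by charge the IAO charge. For the energies, unless something else is named, an energy here is an electronic energy at B3LYP-D3(BJ)/def2-SVP in the gas phase, and a barrier is counted from the complex of the two partners.

Look now at the reactant end of the path, and there at the two gaps between the partners, the one at the plain methylene end of the alkene and the one at the carbon bearing the two oxygen-containing groups. In the calculation, at 1% of the stretch of the path in which the bonds change the electronic energy at B3LYP-D3(BJ)/def2-SVP in the gas phase is 2.0 kcal/mol above the complex of the two partners, with C2-C7 at 2.66 Å (bond order 0.10), C6-C3 at 2.84 Å (0.05).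

The next thing to ask about is the top of the climb. The computed path shows a barrier of 4.6 kcal/mol in electronic energy above the complex of the two partners at B3LYP-D3(BJ)/def2-SVP in the gas phase. A single-point energy on the same geometries yields a barrier of 6.0 kcal/mol in electronic energy above the complex of the two partners at ωB97M-V/def2-TZVP//B3LYP-D3(BJ)/def2-SVP in the gas phase. As to its place, the transition state comes at 28% of the stretch of the path in which the bonds change, and judged by how far the bond changes have come, the transition state is early.

What about each new bond taken by itself? By the computed bond orders, C2-C7 is half changed at 43% of the stretch of the path in which the bonds change. For the other one, C6-C3 is half changed at 58% of that stretch. On the question of a stop along the way, the path has a single stage.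

Last, go over to the product side and look at the same two contacts again, together with the energy at that point. The calculation finds that at 76% of the stretch of the path in which the bonds change the electronic energy at B3LYP-D3(BJ)/def2-SVP in the gas phase is 31.1 kcal/mol below the complex of the two partners, with C2-C7 at 1.63 Å (bond order 0.93), C6-C3 at 2.12 Å (0.65).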